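A: In `CC(C)[C@:7]1(C)[CH:6]=[CH:5][S:1]1>>CC(C)/[C:7](C)=[CH:6]/[CH:5]=[S:1]` the bond that has to break is S1-C7, and no bond forms between atoms that were apart in the reactant.

B: So one bond is broken and none is made. What else changes?

A: Three bonds change order. S1-C5 rises to a double bond. C6-C7 rises to a double bond. C5-C6 drops to a single bond.

B: Read the reactant for me, atom by atom.

A: It is a four-membered ring of one sulfur and three carbons. S1 is bonded to C5 and to C7. C5 and C6 share the ring's double bond and each carries one hydrogen. C7 carries a methyl group and an isopropyl group.

B: Does any hydrogen or any substituent have to move?

A: Neither does. The methyl and isopropyl groups stay on C7, and C5 and C6 keep their hydrogens.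

B: What about C7 itself?

A: As drawn, C7 is a stereocentre with four different neighbours: S1, C6, the methyl group and the isopropyl group. In the product it has three neighbours, and the stereocentre is gone.

B: Then describe the product.

A: It is an open chain of the same four atoms. S1 is doubly bonded to C5, C5 is singly bonded to C6, and C6 is doubly bonded to C7. Sulfur is now a terminal atom, and the two double bonds stand on either side of C5-C6.

B: Does the new double bond have a defined geometry?

A: Yes. As drawn, C5 stands on the side of the methyl group, opposite the isopropyl group.

B: Are there any formal charges to keep track of?

A: There are none, and both drawings are neutral.

B: Energies are electronic, at B3LYP-D3(BJ)/def2-SVP; the barrier is counted from the minimum at the reactant end of the path; each number in a solvent rests on single points at the gas-phase geometries and is set against the gas phase; 0.5 kcal/mol or less counts as about the same.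

A: The calculation finds a barrier of 22.5 kcal/mol in the gas phase for the opening of the ring.

B: With the conductor-like model, acetonitrile lowers the barrier by 2.5 kcal/mol; toluene lowers it by 1.2 kcal/mol.

A: With SMD, acetonitrile lowers the barrier by 2.6 kcal/mol; toluene lowers it by 1.4 kcal/mol.

B: Which of the two continuum models is used, the conductor-like one or SMD, moves the barrier by no more than 0.5 kcal/mol for either solvent.

A: Charges are IAO charges.

B: The labelled atoms are the ring sulfur S1 and the ring carbons C5, C6 and C7 as drawn: S1-C7 breaks, S1-C5 and C6-C7 rise to double bonds, and C5-C6 drops to a single bond.

A: Signs aside, the labelled atoms bear 0.27 e more charge at the transition state than at the reactant end of the path.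

B: In every 100 steps computed alike whose labelled atoms bear over 0.10 e more charge, signs aside, at the transition state, acetonitrile in the conductor-like model lowers the barrier in 64, raises it in 16 and leaves it about the same in 20: this step belongs to the 64 with the lower barrier; in SMD acetonitrile lowers this step's barrier.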